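The bonds to deal with can be read straight off the drawing: `CN1[CH2:1][C:4](c2ccc(Br)cc2)=[C:6](C)[CH2:5]1>>Cn1[cH:1][c:4](-c2ccc(Br)cc2)[c:6](C)[cH:5]1.[H][H]`. H1-C1 breaks, C5-H5 breaks, and H1-H5 forms, which makes two bonds lost and one new bond made. As drawn, from left to right, this step is a loss of dihydrogen from a five-membered ring (a 1,4-elimination across the ring).

Look at the left-hand structure as someone planning to make the right-hand one. The ring has five atoms: one nitrogen, which carries a methyl group, and four carbons. C1 and C5 are the two carbons joined to that nitrogen, and each gives up one hydrogen, H1 from C1 and H5 from C5. These two carbons are not neighbours, because C4 and C6 lie between them. C4 carries the bromophenyl group and C6 carries the methyl group, and the double bond of the reactant joins these two atoms. On the right, the ring still has its five atoms and the same three groups, and the second product is dihydrogen.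

The saddle point and the minima on both sides were optimised at B3LYP-D3(BJ)/def2-SVP, and each other level here is a single point on those geometries. That leaves three plain questions. How high is the barrier? What is the reaction energy? How far does each figure move when the level changes?

Unless something else is named, an energy here is an electronic energy at B3LYP-D3(BJ)/def2-SVP in the gas phase, and a barrier is counted from the reactant at its lowest located minimum. The step has a barrier in electronic energy above the reactant at its lowest located minimum at B3LYP-D3(BJ)/def2-SVP in the gas phase that comes to 45.6 kcal/mol. The first single point gives a barrier in electronic energy above the reactant at its lowest located minimum at B3LYP/def2-SVP//B3LYP-D3(BJ)/def2-SVP in the gas phase that comes to 47.2 kcal/mol. The next one gives a barrier in electronic energy above the reactant at its lowest located minimum at B3LYP-D3(BJ)/def2-TZVP//B3LYP-D3(BJ)/def2-SVP in the gas phase that comes to 46.4 kcal/mol. A change of method brings a barrier in electronic energy above the reactant at its lowest located minimum at PBE0-D3(BJ)/def2-SVP//B3LYP-D3(BJ)/def2-SVP in the gas phase that comes to 44.8 kcal/mol. Then comes a barrier in electronic energy above the reactant at its lowest located minimum at M06-2X/6-31G(d)//B3LYP-D3(BJ)/def2-SVP in the gas phase that comes to 50.2 kcal/mol. The list closes with a barrier in electronic energy above the reactant at its lowest located minimum at ωB97X-D/def2-TZVP//B3LYP-D3(BJ)/def2-SVP in the gas phase that comes to 49.4 kcal/mol.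

Now the two ends of the step. The calculation finds a 5.9 kcal/mol reaction energy in electronic energy between the separate, relaxed molecules of the two sides at B3LYP-D3(BJ)/def2-SVP in the gas phase. The first single point has a 3.9 kcal/mol reaction energy in electronic energy between the separate, relaxed molecules of the two sides at B3LYP/def2-SVP//B3LYP-D3(BJ)/def2-SVP in the gas phase. The next has a 4.9 kcal/mol reaction energy in electronic energy between the separate, relaxed molecules of the two sides at B3LYP-D3(BJ)/def2-TZVP//B3LYP-D3(BJ)/def2-SVP in the gas phase. After that stands a 9.0 kcal/mol reaction energy in electronic energy between the separate, relaxed molecules of the two sides at PBE0-D3(BJ)/def2-SVP//B3LYP-D3(BJ)/def2-SVP in the gas phase. Then comes an 8.8 kcal/mol reaction energy in electronic energy between the separate, relaxed molecules of the two sides at M06-2X/6-31G(d)//B3LYP-D3(BJ)/def2-SVP in the gas phase. The list closes with an 8.0 kcal/mol reaction energy in electronic energy between the separate, relaxed molecules of the two sides at ωB97X-D/def2-TZVP//B3LYP-D3(BJ)/def2-SVP in the gas phase.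

Back to the barrier, and to the gap between each single point and the level of the geometry, taken in the same order. In electronic energy in the gas phase, the change from B3LYP-D3(BJ)/def2-SVP to B3LYP/def2-SVP//B3LYP-D3(BJ)/def2-SVP raises the barrier, counted from the reactant at its lowest located minimum, by 1.6 kcal/mol. Next, in electronic energy in the gas phase, the change from B3LYP-D3(BJ)/def2-SVP to B3LYP-D3(BJ)/def2-TZVP//B3LYP-D3(BJ)/def2-SVP moves the barrier, counted from the reactant at its lowest located minimum, by 0.8 kcal/mol, which counts as about the same. Then, in electronic energy in the gas phase, the change from B3LYP-D3(BJ)/def2-SVP to PBE0-D3(BJ)/def2-SVP//B3LYP-D3(BJ)/def2-SVP moves the barrier, counted from the reactant at its lowest located minimum, by 0.9 kcal/mol, which counts as about the same. For the next entry, in electronic energy in the gas phase, the change from B3LYP-D3(BJ)/def2-SVP to M06-2X/6-31G(d)//B3LYP-D3(BJ)/def2-SVP raises the barrier, counted from the reactant at its lowest located minimum, by 4.6 kcal/mol. And for the closing entry, in electronic energy in the gas phase, the change from B3LYP-D3(BJ)/def2-SVP to ωB97X-D/def2-TZVP//B3LYP-D3(BJ)/def2-SVP raises the barrier, counted from the reactant at its lowest located minimum, by 3.7 kcal/mol.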